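The forecaster could see the structures, the bonds that change, the level and the medium. It could see no number of the calculation. I start from the same view, the reaction as drawn: `O[C:2](O)=[O:1].C/[CH:3]=[CH:8]\N>>C[C@H:3]1[O:1][C:2](O)(O)[C@H:8]1N`.

I name the players. Partner A is `C/[CH:3]=[CH:8]\N`, which bears C3 and C8, and partner B is `[O:1]=[C:2](O)O`, which bears O1 and C2. Partner A carries a methyl group on C3 and an amino group on C8. Partner B has a double bond between C2 and O1, and two hydroxyl groups on C2. I read the product next. It is a four-membered ring of C3, O1, C2 and C8. Two bonds form, C8-C2 and C3-O1. C8-C3 drops to a single bond, and so does C2-O1.

Now I retell the forecaster's reasoning briefly. The forecaster reasoned that the nitrogen lone pair would push density onto C3. That would make C3 the nucleophilic end. Yet C8 would have to bond to the electrophilic C2. C3 would have to bond to O1, and the forecaster judged O1 to be electron-rich. The forecaster argued that the two hydroxyl groups would donate into C2 and would leave it a weak electrophile. It concluded that the natural push-pull channel would be unavailable. The forecaster pictured a four-center arrangement that would be intrinsically costly. It judged that the product ring would give up the conjugation of the amino group, and that the reaction would not be strongly downhill. The transition state should therefore sit midway along the path. The forecaster reasoned that the carbon-carbon contact would be the mismatched one and would develop a little later. C8-C2 should then be slightly the longer of the two forming bonds.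

Now I turn to the calculation and commit to one item at a time. The path runs in one stage. The saddle point has a single imaginary frequency of 1053i cm-1. Of the stretching of the two forming bonds in the imaginary mode, C8-C2 makes up 69%.

I take the carbon-carbon contact now. The optimised saddle point has a C8-C2 distance of 1.97 Å at the transition state. The forecast of 2.10 Å for C8-C2 came out 0.13 Å too long, which counts as a hit.

The carbon-oxygen contact comes next. In the same structure I find a C3-O1 distance of 2.00 Å. The forecast of 1.98 Å for C3-O1 came out 0.02 Å too short, which counts as a hit. For comparison I note the ring at the other end, with a C8-C2 distance of 1.55 Å at the product end of the path and a C3-O1 distance of 1.45 Å.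

By bond order is meant the Wiberg bond order in the IAO basis, by charge the IAO charge, at B3LYP-D3(BJ)/def2-SVP. With that fixed, I ask how far the bonds have come. The two new contacts show a bond order of 0.42 for C8-C2 at the transition state and a bond order of 0.28 for C3-O1. The two old bonds show a bond order of 1.22 for C8-C3 and a bond order of 1.23 for C2-O1. C8-C2 has covered 46% of the way to its product bond order, and C3-O1 has covered 31% of the way to its product bond order. The forecaster's guess that the carbon-carbon contact would develop a little later does not hold: C8-C2 is ahead of C3-O1. The two forming bonds have made 38% of their change in bond order on average. I add a synchronicity of 0.80 at the transition state. The blind forecast that the transition state would be central does not hold: the saddle point is early.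

Which way do the electrons go? I look at the frontier orbitals. The gap from the HOMO of partner A to the LUMO of partner B at B3LYP-D3(BJ)/def2-SVP, 6.1 eV, is smaller than the gap from the HOMO of partner B to the LUMO of partner A at B3LYP-D3(BJ)/def2-SVP, 9.5 eV. I check the flow of charge too. Partner A has given up 0.19 e of charge at the transition state, and partner B has taken up 0.19 e of charge at the transition state.

One item remains, the climb itself. I fix the terms: the level is M06-2X/def2-TZVP//B3LYP-D3(BJ)/def2-SVP in the gas phase and the energies are given in electronic energy, unless something else is named; a barrier is counted from the separated molecules. In the calculation, with the saddle point and the minima on both sides kept as optimised at B3LYP-D3(BJ)/def2-SVP, the barrier in electronic energy above the separated molecules in the gas phase comes to 63.1 kcal/mol at B3LYP-D3(BJ)/def2-SVP, 64.0 kcal/mol at ωB97M-V/def2-TZVP and 65.8 kcal/mol at M06-2X/def2-TZVP. The blind forecast of 42.0 kcal/mol for the barrier in electronic energy above the separated molecules at M06-2X/def2-TZVP//B3LYP-D3(BJ)/def2-SVP in the gas phase came out 23.8 kcal/mol too low.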